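Molecule A, `Cc1nn(-c2nc[c:1]([NH:2][C:5](C3(c4ccccc4)CCOCC3)=[O:4])cn2)c(C)c1C`, starts at a five-membered pyrazole ring carrying three methyl groups. One ring nitrogen of the pyrazole bonds to a pyrimidine, and on the far side of that pyrimidine sits C1. The bond C1-N2 leads to the amide nitrogen, which holds H2 and bonds to the carbonyl carbon C5, with O4 on it. Beyond C5 comes a six-membered ring containing one oxygen, and the ring carbon bonded to C5 also carries a phenyl group.

Molecule B, `C[C@H:9](N)[C:10](=[O:6])[NH:7][c:8]1nc2cc(C(=O)c3ccccc3)ccc2[nH:11]1`, starts at a methyl group on C9, a carbon that also bears an amino group. The bond C9-C10 reaches the carbonyl carbon, with O6 on it, and C10 bonds to N7, which holds H7. The bond N7-C8 then enters the five-membered ring of a benzimidazole, with a benzoyl group at the far end on the benzene half.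

At the moving part the two drawings share a carbonyl carbon bonded to a nitrogen that carries one hydrogen and one aromatic ring carbon. In each the step is a rotation around the bond from carbon to nitrogen in an N-aryl amide. The neighbours part ways, though. C5 bonds to a ring carbon bearing no hydrogen, while C9 holds a hydrogen, a methyl group and an amino group. C1 has ring carbons on each side, while C8 lies between two ring nitrogens, one of them holding H11. The source of the structures and energies is OrbMol v2 (a neural network potential).

Take molecule A first, and follow O4 as the carbonyl swings. C1 and H2 of molecule A trade places: C1 is on the side of O4 in the first minimum, H2 in the second minimum. The group joined through C1-N2 of molecule A turns as well. At the saddle point C5-N2 of molecule A comes to 1.45 Å; it is 1.37 Å in the first minimum and 1.38 Å in the second minimum. Barriers start from the starting minimum, as gas-phase electronic energy. The computation returns a barrier of 15.4 kcal/mol for molecule A. Each barrier comes from one starting conformer only. The second minimum of molecule A sits 2.1 kcal/mol above the first. Each molecule has one computed transition state here, and more may exist.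

Now walk through molecule B, watching O6 and the ring hydrogen H11. The side of O6 of molecule B is held by C8 in the first minimum and by H7 in the second minimum. C10-N7 of molecule B moves from 1.37 Å through 1.46 Å at the saddle to 1.39 Å. In the first minimum the distance H11···O6 of molecule B is 2.1 Å, at the saddle point 3.4 Å, in the second minimum 4.7 Å. The group joined through C9-C10 of molecule B turns as well, and a turn about N7-C8 of molecule B comes with the motion. The climb here takes a 20.7 kcal/mol barrier for molecule B. The end of molecule B lies 7.4 kcal/mol above the start. OrbMol v2 was built to copy ωB97M-V/def2-TZVPD.

Set the two climbs beside each other. From molecule A to molecule B the barrier goes up by 5.3 kcal/mol. Look once again at the far ends of the drawings, with the pyrazole on one and the benzoyl group on the other. The molecules differ in more than the groups next to the axis.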